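In `c1coc([C@@H:5]([CH2:6][CH:2]=[CH2:1])[CH:3]=[CH2:7])c1>>c1coc(/[CH:5]=[CH:3]/[CH2:7][CH2:1][CH:2]=[CH2:6])c1` the bond to be made is C1-C7 and the bond to be broken is C6-C5.

Where do these atoms stand in the reactant? C5 is the stereocentre. It carries one hydrogen, the furan ring, the vinyl group of C3 and C7, and the allyl group of C6, C2 and C1. Read along the carbons, this gives a chain of six: C1, C2, C6, C5, C3, C7. It has a double bond at each end, and C6-C5 is the single bond in its middle. C1 and C7 are the two methylene ends of the chain, and these two atoms become bonded.

What becomes of the double bonds? C1-C2 drops to a single bond and C3-C7 drops to a single bond. C2-C6 rises to a double bond and C5-C3 rises to a double bond. No hydrogen moves: each carbon of the chain keeps the hydrogens it has. Reactant and product are isomers.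

What does the product look like? The carbons now read C5, C3, C7, C1, C2, C6 along one open chain. C5 has lost its stereocentre and is a carbon of a double bond, drawn trans, with the furan ring on one side and C7 on the other. C7 and C1 are two methylene carbons in a row, and C6 is the methylene end of a terminal double bond.

Does the furan ring take part? None of its bonds stands among those that change, and it stays attached to C5 from reactant to product.

What lies between the two structures? The change is one step with one saddle point, and there the reacting atoms form a ring of six atoms in the shape of a boat.

How high is that saddle point?

Energies are electronic, at B3LYP-D3(BJ)/def2-SVP; the barrier is counted from the minimum at the reactant end of the path; each number in a solvent rests on single points at the gas-phase geometries and is set against the gas phase; 0.5 kcal/mol or less counts as about the same.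

For this step the calculation finds a barrier of 32.9 kcal/mol in the gas phase.

In acetonitrile the conductor-like model lowers the barrier by 0.2 kcal/mol and SMD lowers it by 0.5 kcal/mol: both count as about the same as in the gas phase.

In toluene the conductor-like model lowers the barrier by 0.1 kcal/mol and SMD lowers it by 0.4 kcal/mol: both count as about the same as in the gas phase.

In the conductor-like model the barrier comes out about the same in acetonitrile and in toluene: 0.1 kcal/mol apart.

By charge is meant the IAO charge.

The labelled atoms are the six chain carbons C1, C2, C3, C5, C6 and C7, and at them C1-C7 forms, C6-C5 breaks, C1-C2 drops to a single bond, C3-C7 drops to a single bond, C2-C6 rises to a double bond and C5-C3 rises to a double bond.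

At the transition state the labelled atoms bear about as much charge, signs aside, as at the reactant end of the path.

Of every 100 steps computed alike whose labelled atoms bear about as much charge, signs aside, at the transition state, acetonitrile in the conductor-like model lowers the barrier in 48, leaves it about the same in 35 and raises it in 17: this step is one of the 35 with about the same barrier; in SMD acetonitrile leaves this step's barrier about the same. With the geometries unchanged, a better level, ωB97M-V/def2-TZVP, gives this step a gas-phase barrier of 42.5 kcal/mol.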